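`C[C:4]#[N+:7][CH2-:1].C[C:2]#[C:6]c1ccccn1>>C[C:4]1=[N:7][CH2:1][C:6](c2ccccn2)=[C:2]1C`

`[CH:4]#[N+:7][CH2-:1].C[C:2]#[C:6]c1ccccn1>>C[C:2]1=[C:6](c2ccccn2)[CH2:1][N:7]=[CH:4]1`

The two reactions shown share their class: either one, taken from left to right as drawn, is a 1,3-dipolar cycloaddition of a nitrile ylide to an alkyne.

The methyl member and the hydrogen member start from one and the same alkyne: C2 and C6 share a triple bond, C2 carries a methyl group, and C6 carries a pyridine ring through the ring carbon next to the ring nitrogen. The partner on the left-hand side of each is a nitrile ylide, with a methylene end at C1 that bears the formal negative charge, and N7 bearing the formal positive charge and triply bonded to C4. The right-hand side is one neutral molecule built on a five-membered ring with one nitrogen in it. Its ring atoms, in order, are C4, N7, C1, C6 and C2. Two bonds form, C4-C2 and C1-C6. No bond is lost outright: C2-C6 is triple on the left and double on the right, and the carbon-nitrogen triple bond of the ylide is a double bond in the ring. The one group that changes stands on C4: a methyl group in the methyl member, a hydrogen atom in the hydrogen member. On both sides of each reaction it sits directly on C4, an atom that gains a new bond.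

The structures of reactants and products were optimised once, at B3LYP-D3(BJ)/def2-SVP, and both levels use them; two reaction energies within 1.0 kcal/mol of each other are too close to call; otherwise the more negative one is named as the lower; right-hand side less left-hand side, taken between the separate, relaxed molecules of the two sides: that is either member's reaction energy; gas phase and electronic energy are common to the four reaction energies.

The reaction energies at B3LYP-D3(BJ)/def2-SVP are -94.8 kcal/mol (the methyl member) and -93.6 kcal/mol (the hydrogen member), so that the methyl member lies 1.2 kcal/mol lower.

At ωB97M-V/def2-TZVP the methyl member shows a reaction energy of -97.5 kcal/mol, the hydrogen member one of -95.9 kcal/mol; the two differ by 1.6 kcal/mol, with the methyl member the lower.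

The difference, the hydrogen member's reaction energy less the methyl member's, is what a formal exchange would cost or give: the hydrogen member's reaction forwards together with the methyl member's backwards.

The shifts from B3LYP-D3(BJ)/def2-SVP to ωB97M-V/def2-TZVP are -2.7 kcal/mol (the methyl member) and -2.3 kcal/mol (the hydrogen member); that takes the difference from +1.2 kcal/mol to +1.6 kcal/mol: a change of 0.4 kcal/mol.

For 175 pairs from 187 reactions of the class, the median sizes are 2.7 kcal/mol for the shift of a reaction energy and 0.3 kcal/mol for the change of a difference; in eight pairs out of ten the change stays at 0.8 kcal/mol or less; a lower member is named at B3LYP-D3(BJ)/def2-SVP in 99 pairs; at ωB97M-V/def2-TZVP that member stays lower in 86, gives way in none, and the call is too close in 13; this pair is part of that count.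

For a pair of the class that was not counted, the difference at B3LYP-D3(BJ)/def2-SVP is kept as the estimate at ωB97M-V/def2-TZVP, with 0.8 kcal/mol either way covering eight cases out of ten; of the 99 ranked pairs the ranking survives in 86; single reaction energies are shifted at least twice as much, 2.7 kcal/mol against 0.3 kcal/mol in the median; what is measured is the change of level, not the error of either level.

Carried over unchanged, this pair's difference would be off by 0.4 kcal/mol, within the 0.8 kcal/mol allowed; and the methyl member keeps the lower reaction energy from B3LYP-D3(BJ)/def2-SVP to ωB97M-V/def2-TZVP.

How often such an estimate holds was counted on some computed cases of the class; for further cases it may hold less often.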